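`Br[C:3]#[N+:1][O-:4].C[C:7](C)=[CH:9]Cl>>C[C:7]1(C)[C:3](Br)=[N:1][O:4][C@@H:9]1Cl`

`Br[C:3]#[N+:1][O-:4].C[C:7](C)=[CH:9]C=O>>C[C:7]1(C)[C:3](Br)=[N:1][O:4][C@H:9]1C=O`

Read from left to right, both reactions drawn here are of one class: each is a 1,3-dipolar cycloaddition of a nitrile oxide to an alkene.

Both reactions start from the same nitrile oxide, bromonitrile oxide. In it, C3 carries the bromine and is triple-bonded to the positively charged N1, and N1 is bonded to the negatively charged O4. The alkene has the same frame in both: C7 carries two methyl groups and is double-bonded to C9, which carries one hydrogen. In each reaction, two bonds form, C3-C7 and O4-C9. As drawn, no bond breaks; C7-C9 drops to a single bond and C3-N1 drops to a double bond.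

The one group that is changed sits on C9, an atom that gains a bond in the reaction. The chloro member has a chlorine atom there. The formyl member has a formyl group there, joined to C9 through its carbon, with that carbon double-bonded to its own oxygen.

Each product is a neutral five-membered ring that runs C3, N1, O4, C9, C7 and back to C3. Bromine stays on C3, both methyl groups stay on C7, and C9 carries its hydrogen and the chlorine atom or the formyl group.

All barriers here are electronic energies in the gas phase; both members' barriers are counted from the separated molecules; at 1.0 kcal/mol or less a gap counts as too close to call; each structure is the one optimised at B3LYP-D3(BJ)/def2-SVP, whatever the level of its energy.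

At B3LYP-D3(BJ)/def2-SVP one finds a barrier of 8.7 kcal/mol for the chloro member and of 6.2 kcal/mol for the formyl member: the formyl member has the lower one, by 2.5 kcal/mol.

At ωB97M-V/def2-TZVP the barrier is 14.2 kcal/mol for the chloro member and 11.5 kcal/mol for the formyl member, a gap of 2.7 kcal/mol with the formyl member as the lower.

The change from B3LYP-D3(BJ)/def2-SVP to ωB97M-V/def2-TZVP moves the chloro member's barrier by +5.5 kcal/mol and the formyl member's by +5.3 kcal/mol; taken as the formyl member's barrier less the chloro member's, the gap is -2.5 kcal/mol at B3LYP-D3(BJ)/def2-SVP and -2.7 kcal/mol at ωB97M-V/def2-TZVP, a move of 0.2 kcal/mol.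

Among 781 counted pairs that 884 reactions of the class form, 4.8 kcal/mol is the median size of a barrier's move and 0.3 kcal/mol that of a gap's; eight of ten gaps move by 0.6 kcal/mol or less; 445 of the pairs have a gap that is called at B3LYP-D3(BJ)/def2-SVP: at ωB97M-V/def2-TZVP the order is kept in 409 of these, turned round in none and too close to call in 36; the count holds this pair too.

With a further pair of the class in view, the gap at B3LYP-D3(BJ)/def2-SVP stands for the gap at ωB97M-V/def2-TZVP, give or take 0.6 kcal/mol in eight cases of ten; the barriers themselves move at least twice as far: 4.8 kcal/mol in the median against 0.3 kcal/mol; these numbers are on the change of level alone, not on how true either level is.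

This pair's own move of the gap, 0.2 kcal/mol, lies within the 0.6 kcal/mol of eight in ten; the pair's order holds: the formyl member has the lower barrier at B3LYP-D3(BJ)/def2-SVP and at ωB97M-V/def2-TZVP.

How often such an estimate holds was counted on some computed cases of the class; for further cases it may hold less often.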